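`C[N:9]1[C:7](=[O:5])[C:4](=O)[C:1](Cl)=[C:8]1c1ccncc1`

A methyl group sits on N9, a pyridine ring on C8 and a chlorine atom on C1 in the reactant of `C[N:9]1[C:7](=[O:5])[C:4](=O)[C:1](Cl)=[C:8]1c1ccncc1>>C/[N:9]=[C:8](\c1ccncc1)[C:1](Cl)=[C:4]=O.[C-:7]#[O+:5]`. The pyridine ring is joined to C8 through the carbon opposite its own nitrogen. The reactant is a cyclic amide with five ring atoms: N9, C7, C4, C1 and C8. C7 is the amide carbonyl carbon and bears O5. Its neighbour C4 is a ketone carbonyl carbon, which puts two carbonyl groups side by side in the ring. C1 and C8 share a carbon-carbon double bond, and C8 is bonded to N9 on the far side of the ring. Reading a scheme like this one, I look at C7, which has three neighbours: N9, C4 and O5. The reaction takes away both of its ring bonds: N9-C7 breaks and C7-C4 breaks. C7 leaves with O5 as a molecule of carbon monoxide, with C7-O5 rising to a triple bond, and the ring opens to a chain. N9-C8 rises to a double bond, which makes N9 an imine nitrogen. C1-C8 drops to a single bond. C4-C1 rises to a double bond, and C4 now stands as the central carbon of a ketene.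

We have computed 37 reactions of this reaction's class ourselves and counted them into a card (the numbers of one class's reactions, counted together); as drawn, each of them is a loss of carbon monoxide from a pyrrole-2,3-dione to an imidoylketene; all of them start from a 1-methylpyrrole-2,3-dione with an aryl or hetaryl group at position 5 and hydrogen, a methyl group or chlorine at position 4. A barrier counts from the minimum at the reactant end of the path; all energies are electronic, at ωB97M-V/def2-TZVP//B3LYP-D3(BJ)/def2-SVP in the gas phase. The card's median barrier is 47.3 kcal/mol, and eight of ten of its barriers lie between 43.7 kcal/mol and 47.9 kcal/mol. The card checks itself: one member is left out and estimated by the median of the rest, and so each in turn; the mean miss is 0.9 kcal/mol, and for 86% of the members the estimate comes within two kcal/mol. The estimate for this reaction is 47.3 kcal/mol: the median of the members beside it. Computed for this reaction itself, the barrier is 46.9 kcal/mol. That lies inside the span of the card's middle eight tenths. At 0.4 kcal/mol too high, the estimate's miss is smaller than the card's mean error of 0.9 kcal/mol. At the saddle point, the card has N9-C7 between 2.08 Å and 2.16 Å in eight of ten reactions and estimates 2.11 Å; calculated: 2.17 Å; the card has C7-C4 between 2.27 Å and 2.31 Å in eight of ten reactions and estimates 2.29 Å; calculated: 2.30 Å.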